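What does the barrier of this step come to at each level of theory, and how far do the numbers differ?

Start with the ring of reacting atoms at the saddle point of `Br[c:6]1o[cH:4][cH:3][cH:2]1.O=C1C=C(Cl)C(=O)[CH:5]=[CH:9]1>>O=C1C=C(Cl)C(=O)[C@H:5]2[C@:6]3(Br)O[C@@H:4]([CH:3]=[CH:2]3)[C@@H:9]12`: it has six atoms, C6, C2, C3, C4, C9 and C5, and the saddle point is endo. As drawn, from left to right, this step is a Diels-Alder reaction.

Now read the drawn structures slowly. In `Br[c:6]1[cH:2][cH:3][cH:4]o1` the bromine stands on C6, and the ring oxygen links C6 to C4. In `O=C1[CH:9]=[CH:5]C(=O)C(Cl)=C1` the atoms C5 and C9 each carry one hydrogen, and each is joined to a carbonyl carbon. Compare that with the right side. C6-C5 forms and C4-C9 forms, and the oxygen then bridges C6 and C4. C5-C9 drops to a single bond, C6-C2 drops to a single bond, C3-C4 drops to a single bond, and C2-C3 rises to a double bond.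

The saddle point and the minima on both sides were optimised at B3LYP-D3(BJ)/def2-SVP, and every other level here is a single point on those geometries. So two questions are open. How high is the barrier at the level of the geometry? And how far from that number does each other level stand?

The level is B3LYP-D3(BJ)/def2-SVP in the gas phase, the energies are given in electronic energy and a barrier is counted from the separated molecules, unless something else is named. For the saddle point, the calculation finds a barrier that comes to 11.0 kcal/mol in electronic energy above the separated molecules at B3LYP-D3(BJ)/def2-SVP in the gas phase. For the step from left to right there is a reaction energy that comes to -8.4 kcal/mol in electronic energy between the separate, relaxed molecules of the two sides at B3LYP-D3(BJ)/def2-SVP in the gas phase.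

Take ωB97X-D/def2-SVP next, whose name shows another functional on the basis set of the geometry's own level. Its single point on the saddle point yields a barrier that comes to 12.7 kcal/mol in electronic energy above the separated molecules at ωB97X-D/def2-SVP//B3LYP-D3(BJ)/def2-SVP in the gas phase. Between the two sides it has a reaction energy that comes to -14.3 kcal/mol in electronic energy between the separate, relaxed molecules of the two sides at ωB97X-D/def2-SVP//B3LYP-D3(BJ)/def2-SVP in the gas phase. As for the shift, with B3LYP-D3(BJ)/def2-SVP as the reference, ωB97X-D/def2-SVP//B3LYP-D3(BJ)/def2-SVP gives a barrier, counted from the separated molecules, that is 1.7 kcal/mol higher, in electronic energy in the gas phase.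

Then comes M06-2X/def2-TZVP, whose name differs in both functional and basis set. On the same saddle point we get a barrier that comes to 14.9 kcal/mol in electronic energy above the separated molecules at M06-2X/def2-TZVP//B3LYP-D3(BJ)/def2-SVP in the gas phase. Across the step stands a reaction energy that comes to -8.6 kcal/mol in electronic energy between the separate, relaxed molecules of the two sides at M06-2X/def2-TZVP//B3LYP-D3(BJ)/def2-SVP in the gas phase. Here too the shift can be stated: with B3LYP-D3(BJ)/def2-SVP as the reference, M06-2X/def2-TZVP//B3LYP-D3(BJ)/def2-SVP gives a barrier, counted from the separated molecules, that is 3.9 kcal/mol higher, in electronic energy in the gas phase.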